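`C[C:1](C)=[O+:7][O-:9].Fc1cc(F)cc(C[SH:4])c1`

The bonds to be made, C1-S4 and O9-H4, and the bond to be broken, S4-H4, stand in the reaction as drawn: `C[C:1](C)=[O+:7][O-:9].Fc1cc(F)cc(C[SH:4])c1>>C[C:1](C)([O:7][OH:9])[S:4]Cc1cc(F)cc(F)c1`. The step drawn here, read from left to right, is an addition of the S-H bond of a single thiol molecule across a carbonyl oxide, computed in the gas phase. On the left, the carbonyl oxide `C[C:1](C)=[O+:7][O-:9]` is a chain of three heavy atoms, C1, O7 and O9. C1 carries two methyl groups and a double bond to O7. O7 bears a formal positive charge, and O9, at the end of the chain, bears a formal negative charge. The thiol `Fc1cc(F)cc(C[SH:4])c1` has S4 bonded to H4 and to a methylene group, and that methylene group stands on a benzene ring. Each of the ring's two fluorine atoms stands meta to the ring carbon that bears the methylene group, and the two fluorine atoms are meta to each other. On the right stands a single molecule, `C[C:1](C)([O:7][OH:9])[S:4]Cc1cc(F)cc(F)c1`, made from the two on the left. The sulfur atom of the thiol is attached at the carbon end of the three-atom chain, and its hydrogen at the oxygen end. In the product, S4 links C1 to the methylene group, with two carbon neighbours and no hydrogen. H4 passes from S4 to O9, and O9 ends a hydroperoxy group whose inner oxygen, O7, is bonded to C1. C1-O7 drops to a single bond, and the formal charges on O7 and O9 are gone. C1 has four single bonds, to two methyl carbons, to O7 and to S4. Reaction energies are differences between the separate, relaxed molecules of the two sides; both levels are run on one set of geometries, from B3LYP-D3(BJ)/def2-SVP; the energies are electronic, in the gas phase. The reaction energy of this step is -33.6 kcal/mol at B3LYP/def2-SVP, -42.1 kcal/mol at B3LYP-D3(BJ)/def2-SVP; the shift is -8.5 kcal/mol. In this class, with 92 steps counted, the same change of level shifts the reaction energy by -8.5 kcal/mol in the median, by -9.9 kcal/mol to -7.4 kcal/mol in eight of ten; among those counted, this step lies inside that span. As to a further step of the class, the class's rule gives that step's reaction energy at B3LYP-D3(BJ)/def2-SVP as the one at B3LYP/def2-SVP less 8.5 kcal/mol; 1.4 kcal/mol is the margin, as far as that span reaches from the median; it is the shift's spread that the margin measures: how near either level comes to the true value is another matter. On this step -33.6 kcal/mol less 8.5 kcal/mol gives -42.1 kcal/mol, which is the value computed at B3LYP-D3(BJ)/def2-SVP to the tenth; if the 8.5 kcal/mol is left out, the gap comes to 8.5 kcal/mol.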